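I start from the drawing: `C[Si](C)(C)O[CH2:9][C:1]([N-:3][O:8][C:7](C)=O)=[O:5]>>C[C:7](=O)[O-:8].C[Si](C)(C)O[CH2:9][N:3]=[C:1]=[O:5]`. I read the groups off it. N3 carries the negative charge. It sits between the carbonyl carbon C1 and O8. O8 is bound to C7, the carbonyl carbon of an acetyl group. C1 also holds O5 and the methylene carbon C9. C9 carries an oxygen, and that oxygen carries a trimethylsilyl group.

Now I commit to what must change. One bond forms and two break. C9-N3 forms. C9-C1 breaks. N3-O8 breaks. So C9 moves from C1 to N3, and O8 leaves with the acetyl group as acetate. On the right, C1 stands between N3 and O5, doubly bound to each. C1-N3 rises to a double bond.

The step drawn here, read from left to right, is a Lossen rearrangement of an O-acyl hydroxamate anion to an isocyanate and a carboxylate ion.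

I set down what a forecaster expected from these structures. The forecaster reasoned that the charged nitrogen would drive the step. The forecaster mistakenly held that the nitrogen's lone pair should form the new bond to C9 and expel the leaving group; in a Lossen rearrangement the migrating C9-C1 bonding pair does that, and the lone pair forms the C1-N3 π bond. The forecaster reasoned that acetate would be a good leaving group because its charge would spread over two oxygens. The surrounding medium should stabilize the departing anion. The oxygen on C9 could feed electron density into that carbon as it migrates, and that should lower the barrier. The forecaster expected all of this to keep the climb within reach. The forecaster reasoned that a weak nitrogen-oxygen bond and a carbon-carbon bond would be traded for a very stable isocyanate and a delocalized acetate. It expected a strongly downhill step from that trade.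

Now the height of the climb. I need one convention for every energy. What follows is electronic energy at ωB97M-V/def2-TZVP on geometries from B3LYP-D3(BJ)/ma-def2-SVP (with p functions on hydrogen) in a conductor-like polarizable continuum model of water wherever nothing else is named, with each barrier counted from the reactant at its lowest located minimum; the geometries were optimised in that medium too. The calculation arrives at a barrier of 29.1 kcal/mol in electronic energy above the reactant at its lowest located minimum at ωB97M-V/def2-TZVP//B3LYP-D3(BJ)/ma-def2-SVP (with p functions on hydrogen) in a conductor-like polarizable continuum model of water. The blind forecast of 21.0 kcal/mol for the barrier in electronic energy above the reactant at its lowest located minimum at ωB97M-V/def2-TZVP//B3LYP-D3(BJ)/ma-def2-SVP (with p functions on hydrogen) in a conductor-like polarizable continuum model of water was 8.1 kcal/mol too low.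

How far does the barrier move with the level? With the saddle point and the minima on both sides kept as optimised at B3LYP-D3(BJ)/ma-def2-SVP (with p functions on hydrogen), the barrier in electronic energy above the reactant at its lowest located minimum in a conductor-like polarizable continuum model of water comes to 23.8 kcal/mol at B3LYP-D3(BJ)/ma-def2-SVP (with p functions on hydrogen), 21.5 kcal/mol at B3LYP-D3(BJ)/def2-TZVP, 27.7 kcal/mol at ωB97X-D/def2-TZVP and 29.1 kcal/mol at ωB97M-V/def2-TZVP.

What does the continuum do to the climb? I take three media in turn. Going from the gas phase to a conductor-like polarizable continuum model of dichloromethane at B3LYP-D3(BJ)/ma-def2-SVP (with p functions on hydrogen), both on the geometries optimised in a conductor-like polarizable continuum model of water, in electronic energy, lowers the barrier, counted from the reactant at its lowest located minimum, by 4.5 kcal/mol. I go on to the second one. Going from the gas phase to a conductor-like polarizable continuum model of acetonitrile at B3LYP-D3(BJ)/ma-def2-SVP (with p functions on hydrogen), both on the geometries optimised in a conductor-like polarizable continuum model of water, in electronic energy, lowers the barrier, counted from the reactant at its lowest located minimum, by 5.1 kcal/mol. Now the third, the medium of the geometry. Going from the gas phase to a conductor-like polarizable continuum model of water at B3LYP-D3(BJ)/ma-def2-SVP (with p functions on hydrogen), both on the geometries optimised in a conductor-like polarizable continuum model of water, in electronic energy, lowers the barrier, counted from the reactant at its lowest located minimum, by 5.2 kcal/mol.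

Where does the step lead? The step shows a reaction energy in electronic energy between the minima at the two ends of the path at ωB97M-V/def2-TZVP//B3LYP-D3(BJ)/ma-def2-SVP (with p functions on hydrogen) in a conductor-like polarizable continuum model of water that comes to -32.3 kcal/mol. The same path has a reaction energy in electronic energy between the minima at the two ends of the path at B3LYP-D3(BJ)/ma-def2-SVP (with p functions on hydrogen) in a conductor-like polarizable continuum model of water that comes to -36.5 kcal/mol. The two sides give a reaction energy in electronic energy between the separate, relaxed molecules of the two sides at ωB97M-V/def2-TZVP//B3LYP-D3(BJ)/ma-def2-SVP (with p functions on hydrogen) in a conductor-like polarizable continuum model of water that comes to -28.1 kcal/mol. On the energy of the whole reaction, the blind forecast of -32.0 kcal/mol for the reaction energy in electronic energy between the separate, relaxed molecules of the two sides at ωB97M-V/def2-TZVP//B3LYP-D3(BJ)/ma-def2-SVP (with p functions on hydrogen) in a conductor-like polarizable continuum model of water was 3.9 kcal/mol too low.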